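Let us start with what the forecaster could see, and what not. It saw the two structures, `C[C:8]1([CH3:2])CN[C:9]1=O` going to `[CH2:2]=[C:8](C)CN[CH:9]=O`, the list of bonds that change, and the method; it saw none of the calculated values. We can read the same drawing ourselves. The reactant is a ring of four atoms: the carbonyl carbon C9, the nitrogen, a methylene group, and the quaternary carbon C8, which carries two methyl groups. One of these methyl carbons is C2, and one of its hydrogens is H2. In the product the ring is open. C8-C9 breaks, C2-H2 breaks, and C9-H2 forms, so that C9 ends as the carbon of a formyl group on nitrogen. C8-C2 rises to a double bond. The reacting atoms H2, C2, C8 and C9 form a ring of four atoms at the saddle point.

Now the reasoning from the drawing alone. The forecaster reasoned that this tight cyclic array would give the migrating hydrogen poor orbital overlap. It thought that opening the small ring and making the alkene would help the energy balance, but that the constrained geometry would decide the barrier. The barrier was therefore expected to lie well above typical pericyclic values. For C8-C9 the forecaster argued that the cleavage should be well along at the saddle point, since C9 could accept the hydrogen only once the ring bond was departing. The hydrogen should then sit roughly midway in its transfer. The forecaster judged both bond changes to be about midway and expected an energy balance close to zero, and from this it expected a central transition state.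

We turn to the calculation, geometry first. We begin with the ring bond, which starts from a C8-C9 distance of 1.56 Å at the reactant end of the path. The optimised saddle point has a C8-C9 distance of 1.89 Å at the transition state. On this ring bond, the forecast of 2.20 Å for C8-C9 came out 0.31 Å too long. Next we ask where the hydrogen sits. It leaves from a C2-H2 distance of 1.10 Å at the reactant end of the path, and at the saddle point we find a C2-H2 distance of 1.46 Å at the transition state and a C9-H2 distance of 1.33 Å. The forecast of 1.40 Å for C9-H2 came out 0.07 Å too long, which counts as a hit. For reference, the finished formyl bond shows a C9-H2 distance of 1.12 Å at the product end of the path.

What moves along the reaction coordinate? The saddle point carries a single imaginary frequency of 1514i cm-1. Within that mode, of the stretching of the three forming and breaking bonds in the imaginary mode, C2-H2 makes up 58%, and of the stretching of the three forming and breaking bonds in the imaginary mode, C9-H2 makes up 38%. As for the carbon-carbon bond, of the stretching of the three forming and breaking bonds in the imaginary mode, C8-C9 makes up 4%.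

How far have the bonds come? A word on definitions before we go on: charges are IAO charges and bond orders are Wiberg bond orders in the IAO basis, at B3LYP-D3(BJ)/def2-SVP. Bond by bond, C8-C9 stands at 48% of its change in bond order at the transition state, and C9-H2 stands at 53% of its change in bond order. For the bond that the hydrogen leaves, C2-H2 stands at 62% of its change in bond order. The alkene bond in the making appears as C8-C2 with a bond order of 1.19. Over the set, the three forming and breaking bonds have made 55% of their change in bond order on average, and the computed structure has a synchronicity of 0.93 at the transition state. The path has a single stage. Regarding the position of the saddle point along the path, the blind forecast that the transition state would be central holds: this is a central transition state.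

The energies remain. Our convention: the level is ωB97M-V/def2-TZVP//B3LYP-D3(BJ)/def2-SVP in the gas phase and the energies are given in electronic energy, unless something else is named; a barrier is counted from the minimum at the reactant end of the path. Between the ends the calculation finds a 5.2 kcal/mol reaction energy in electronic energy between the minima at the two ends of the path at ωB97M-V/def2-TZVP//B3LYP-D3(BJ)/def2-SVP in the gas phase. At this level, the step lies further uphill than the near-zero balance that the forecaster expected. The climb to the four-atom ring comes out as a 98.2 kcal/mol barrier in electronic energy above the minimum at the reactant end of the path at ωB97M-V/def2-TZVP//B3LYP-D3(BJ)/def2-SVP in the gas phase. And here the blind forecast of 65.0 kcal/mol for the barrier in electronic energy above the minimum at the reactant end of the path at ωB97M-V/def2-TZVP//B3LYP-D3(BJ)/def2-SVP in the gas phase came out 33.2 kcal/mol too low.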